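A: The forecaster saw the drawn structures, the bonds that change, the level, and the medium. It saw no number of the calculation. The step as drawn is `Br[C:6]1=[CH:8][C@H:3]2O[C@@H:5]1[CH:2]=[CH:9]2>>Br[c:6]1[cH:8][cH:3]o[cH:5]1.[CH:9]#[CH:2]`.

B: What class does that drawing put it in?

A: As drawn, from left to right, this step is a retro-Diels-Alder loss of an alkyne from a 7-oxanorbornadiene to a furan.

B: Walk me through the atoms.

A: The oxygen bridges C3 and C5. The bonds C3-C9 and C5-C2 tie those bridgeheads to the unsubstituted alkene carbons, and these two bonds break. C2 and C9 leave as the alkyne `C#C`. The atoms C3, C8, C6 and C5 remain with the oxygen as the furan `Br[c:6]1[cH:8][cH:3]o[cH:5]1`. Bromine sits on C6, and C6 is bonded to C5.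

B: What did the forecaster make of the height of the barrier?

A: The forecaster reasoned that the bonds at the bridgeheads were bent and already weakened. It reasoned that the forming furan ring would stabilize the transition state along the path. The forecaster expected a cost against that for stretching two single bonds at once. The forecaster concluded with one estimate for the barrier from that balance.

B: And what did it picture for the geometry?

A: The forecaster expected both bonds to be stretched well beyond a single bond and far from severed. It reasoned that the bromine beside C5 should make C5-C2 a little longer than C3-C9. The forecaster pictured the breaking bonds roughly midway between bonded and separated. It judged that the furan ring would be only partly formed at that point. It concluded that the transition state would be central.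

B: Now the calculation. How high does the step go?

A: What follows is electronic energy at ωB97M-V/def2-TZVP on geometries from B3LYP-D3(BJ)/def2-SVP in the gas phase wherever nothing else is named, with each barrier counted from the reactant at its lowest located minimum. Across the whole step the calculation has a reaction energy in electronic energy between the separate, relaxed molecules of the two sides at ωB97M-V/def2-TZVP//B3LYP-D3(BJ)/def2-SVP in the gas phase that comes to 16.8 kcal/mol. Between the two ends, the path runs in one stage, and its saddle point has a single imaginary frequency of 564i cm-1. That saddle point stands at a 42.0 kcal/mol barrier in electronic energy above the reactant at its lowest located minimum at ωB97M-V/def2-TZVP//B3LYP-D3(BJ)/def2-SVP in the gas phase. The blind forecast of 36.0 kcal/mol for the barrier in electronic energy above the reactant at its lowest located minimum at ωB97M-V/def2-TZVP//B3LYP-D3(BJ)/def2-SVP in the gas phase came out 6.0 kcal/mol too low.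

B: Take the breaking bonds one at a time.

A: The computed path has C3-C9 at 1.55 Å at the reactant end of the path and C3-C9 at 2.19 Å at the transition state. The forecast of 2.18 Å for C3-C9 came out 0.01 Å too short, which counts as a hit.

B: And the bond next to the bromine-bearing carbon?

A: Here the optimised structures have C5-C2 at 1.55 Å at the reactant end of the path and C5-C2 at 2.13 Å at the transition state. For this bond, the forecast of 2.24 Å for C5-C2 came out 0.11 Å too long, which counts as a hit. C3-C9 at the transition state, 2.19 Å, is longer than C5-C2, 2.13 Å. The forecaster's guess that C5-C2 would be the longer of the two does not hold.

B: Lengths are one measure. How far have the bonds come in electronic terms?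

A: Bond orders are Wiberg bond orders in the IAO basis and charges are IAO charges, at B3LYP-D3(BJ)/def2-SVP. The saddle point carries a bond order of 0.38 for C3-C9 at the transition state and a bond order of 0.40 for C5-C2. Around the ring stand a bond order of 1.31 for C3-C8, a bond order of 1.28 for C6-C5 and a bond order of 1.51 for C8-C6. The departing pair of carbons shows a bond order of 2.50 for C2-C9.

B: And the two breaking bonds, measured against each other?

A: At the transition state, C3-C9 and C5-C2 are about equally far along, with a synchronicity of 0.98 at the transition state. The two breaking bonds have made 60% of their change in bond order on average at the transition state. As to the look of this saddle point, the blind forecast that the transition state would be central does not hold: this is a late transition state.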